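I start with the drawing and nothing else. The step as drawn: `CCCCOc1cc(N2CCCNCCC2)c[n:5]c1.Fc1ccc([CH2:6][Br:9])cc1>>CCCCOc1cc(N2CCCNCCC2)c[n+:5]([CH2:6]c2ccc(F)cc2)c1.[Br-:9]`. In the substrate, N5 is a ring nitrogen with a ring carbon on each side and no substituent. Each of those two carbons bears a hydrogen. The butoxy group and the saturated ring with two nitrogens stand one carbon further out. In the fluorobenzyl bromide, C6 is a methylene carbon. It carries Br9 and the fluorophenyl ring. I commit to the bond changes. N5-C6 forms. C6-Br9 breaks. In the product, N5 bears a formal positive charge and Br9 is a bromide anion. This is an SN2 attack on an alkyl halide by the ring nitrogen of a pyridine-type heteroarene.

There is one saddle point. How high is it? And how many numbers can answer that? I fix the convention now: all is gas phase and electronic energy, with the separated molecules as the zero, save where noted. Geometries and energies come from OrbMol v2, a neural network potential.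

I begin with bare electronic energy. The calculation gives a barrier of 18.4 kcal/mol, in electronic energy, above the separated molecules. Next I change the kind of energy and go to free energy. Low modes after Grimme means that each vibration's entropy is placed between that of a harmonic oscillator and that of a free rotor, the softer the vibration the closer to the rotor, while zero-point energy and enthalpy stay harmonic. On that treatment the saddle point carries a barrier of 33.0 kcal/mol, in free energy (298 K, 1 atm, low modes after Grimme), above the separated molecules. The barrier, counted from the separated molecules, rises by 14.6 kcal/mol when free energy takes the place of electronic energy. Most of that rise is the price of joining two freely moving molecules into one. Only one starting conformer was followed.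

Now I change the zero. From where is the barrier counted? Two partners offer two candidates: the molecules apart, or the pair of them as one minimum. Counted from the complex of the two partners the barrier in electronic energy is 8.1 kcal/mol higher than counted from the separated molecules. For that second zero, the computed value is a barrier of 26.5 kcal/mol, in electronic energy, above the complex of the two partners. I take the free energy for the same zero as well, and the saddle point stands at a barrier of 27.4 kcal/mol, in free energy, above the complex of the two partners. The potential was trained to reproduce ωB97M-V/def2-TZVPD results.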